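Look at the reaction as drawn: `c1cc([C@H]2CN(CCC2)C)ccc1C[N:6](C)CC(C)C.[CH3:8][Br:9]>>c1c(ccc(c1)[C@@H]1CCCN(C1)C)C[N+:6](C)([CH3:8])CC(C)C.[Br-:9]`. What sits on the reacting atoms? N6 carries a methyl group, an isobutyl group and a benzylic methylene group. That methylene is joined to a benzene ring, and in the para position of that ring sits a six-membered ring holding a second tertiary nitrogen with its own methyl group. The drawing leaves this ring unchanged. C8 is the carbon of the bromomethane, and it carries three hydrogens and Br9.

What has to change? Two bonds: N6-C8 forms and C8-Br9 breaks. On the right, N6 bears four carbon groups and a formal positive charge, and the bromine appears as the bromide anion. The change drawn is a displacement of halide from an alkyl halide by a tertiary amine.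

That leaves you with open questions. How long are the two bonds at the transition state, set against their lengths on either side? How far has each one changed? Which partner gives electrons?

Take the outer pictures now. The computation yields C8-Br9 of length 1.94 Å at the reactant end of the path and an N6-C8 distance of 1.50 Å at the path's end.

Now for the saddle point between them. The computed structure has N6-C8 of length 1.97 Å and C8-Br9 at 2.44 Å at the transition state. And how do the three atoms line up? You find N6-C8-Br9 at 179° at the transition state.

Next, how far has each bond changed? Here bond orders (Wiberg) and charges are those of GFN2-xTB. The two bonds show an N6-C8 bond order of 0.37 at the saddle beside a C8-Br9 bond order of 0.57.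

Which partner gives electrons? The substrate has given up charge at the transition state, and the bromomethane has taken up charge at the saddle point.

One question remains: what is the barrier? The source of both energies and geometries is OrbMol v2 (a neural network potential). Barriers start from the separate molecules, in gas-phase electronic energy, save where noted. This step has a barrier that comes to 24.4 kcal/mol. A single starting conformer underlies the barrier. The potential was fitted to ωB97M-V/def2-TZVPD.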